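What changes, bond by bond, when this nitro-bearing ring gives up its sulfur dioxide?

Start from the drawing, `O=[N+]([O-])[C:3]1=[CH:1][CH2:2][S:7](=O)(=O)[CH2:9][CH:8]=[CH:4]1>>O=[N+]([O-])/[C:3]([CH:1]=[CH2:2])=[CH:4]/[CH:8]=[CH2:9].O=[S:7]=O`, where S7 carries two doubly bonded oxygens and sits between the methylene carbons C2 and C9. As drawn, from left to right, this step is a cheletropic loss of sulfur dioxide from a 2,7-dihydrothiepine 1,1-dioxide to a hexa-1,3,5-triene whose middle double bond is cis along the chain.

The reactant is a seven-membered ring of six carbons and one sulfur, running C3, C1, C2, S7, C9, C8, C4 and back to C3. Its two carbon-carbon double bonds are C1-C3 and C4-C8, and the single bond C3-C4 joins them. The nitro group stands on C3, the one ring carbon with no hydrogen. C1 stands next to C3 and also next to C2, while C8 stands one atom away from C3 and next to C9. C1, C4 and C8 each carry one hydrogen.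

Two bonds break, C2-S7 and C9-S7, and S7 leaves with its oxygens as `O=S=O`. C1-C3 drops to a single bond and C2-C1 rises to a double bond on one side of the ring. C4-C8 drops to a single bond and C8-C9 rises to a double bond on the other, and C3-C4 rises to a double bond between them. The new molecule, `[CH2:9]=[CH:8]/[CH:4]=[C:3](\[CH:1]=[CH2:2])[N+](=O)[O-]`, is an open chain of six carbons whose methylene ends, C2 and C9, are free of sulfur.

The two barriers are taken from the reactant at its lowest located minimum; one level serves throughout, B3LYP-D3(BJ)/def2-SVP, for geometries and harmonic frequencies too; free energies are for an ideal gas at 1 atm, 298.15 K; in this class one molecule passes through the saddle point. A Gibbs free energy of activation adds to the electronic barrier the changes in zero-point energy, thermal enthalpy and, times minus the temperature, entropy. For this step the calculation gives 19.8 kcal/mol in electronic energy and 15.3 kcal/mol in free energy: its correction is -4.5 kcal/mol. 109 steps of the class are counted: their median correction is -4.0 kcal/mol, and four of five run from -4.7 kcal/mol to -3.1 kcal/mol; this step's correction lies inside that range. A margin of 0.9 kcal/mol around the electronic barrier less 4.0 kcal/mol took in at least four in five of these steps: keep it for a further step. On this step the rule predicts 15.8 kcal/mol, the calculation finds 15.3 kcal/mol, 0.5 kcal/mol away, inside the margin. On the same geometries the more reliable ωB97M-V/def2-TZVP gives this step an electronic barrier of 36.6 kcal/mol.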